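Start with what is drawn. In `C[N+:9](=[CH2:8])[N-:3]C(=O)C(F)(F)F`, N9 carries a methyl group and the formal positive charge and is double-bonded to the methylene end, C8. N3 carries the formal negative charge and a trifluoroacetyl group. In `CCOC[C:2]#[CH:4]`, C4 is the bare terminal alkyne carbon, and C2 bears the ethoxymethyl group.

The full step reads `C[N+:9](=[CH2:8])[N-:3]C(=O)C(F)(F)F.CCOC[C:2]#[CH:4]>>CCOC[C:2]1=[CH:4][CH2:8][N:9](C)[N:3]1C(=O)C(F)(F)F`. The step drawn here, read from left to right, is a 1,3-dipolar cycloaddition of an azomethine imine to an alkyne. Two bonds form, C8-C4 and N3-C2, while C2-C4 drops from a triple to a double bond and C8-N9 drops to a single bond. The product, `CCOCC1=CCN(C)N1C(=O)C(F)(F)F`, holds a five-membered ring with its two nitrogens side by side.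

Now, what would a chemist guess from those drawings alone? The forecaster reasoned that the trifluoroacetyl group would pull density from N3 and leave the dipole less reactive toward a plain alkyne. The alkyne should be only mildly polarized by its ether-bearing methylene, so neither partner should offer a large orbital-energy match. The barrier should then be that of a stabilised dipole meeting an unactivated alkyne. The forecaster argued that trading the alkyne pi bond and the dipole's carbon-nitrogen double bond for two new sigma bonds and a ring double bond should release plenty of energy, and that losing the charge separation should help as well.

The setting, unless another is named: electronic energy, ωB97M-V/def2-TZVP//B3LYP-D3(BJ)/def2-SVP, the gas phase, with a barrier measured from the separated molecules. The calculation places a 10.4 kcal/mol barrier at ωB97M-V/def2-TZVP//B3LYP-D3(BJ)/def2-SVP in the gas phase, in electronic energy, above the separated molecules on this step. The blind forecast of 17.0 kcal/mol for the barrier in electronic energy above the separated molecules at ωB97M-V/def2-TZVP//B3LYP-D3(BJ)/def2-SVP in the gas phase turned out 6.6 kcal/mol too high.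

That is one way of quoting the saddle point, and the other kinds of energy each give their own figure. Zero-point energy comes next, with an 11.3 kcal/mol barrier at ωB97M-V/def2-TZVP//B3LYP-D3(BJ)/def2-SVP in the gas phase, in electronic energy with zero-point energy, above the separated molecules. The enthalpy of activation is the heat content of the saddle point minus that of the starting molecules, with vibrational and thermal energy counted in. For this step, enthalpy brings an 11.0 kcal/mol barrier at ωB97M-V/def2-TZVP//B3LYP-D3(BJ)/def2-SVP in the gas phase, in enthalpy, above the separated molecules. Free energy is the figure a synthetic chemist tends to reach for, and it stands at a 24.6 kcal/mol barrier at ωB97M-V/def2-TZVP//B3LYP-D3(BJ)/def2-SVP in the gas phase, in free energy (harmonic, 1 atm), above the separated molecules. With the standard state changed, the entry is a 22.7 kcal/mol barrier at ωB97M-V/def2-TZVP//B3LYP-D3(BJ)/def2-SVP in the gas phase, in free energy (harmonic, 1 M), above the separated molecules. The low modes get their own treatment in a 25.5 kcal/mol barrier at ωB97M-V/def2-TZVP//B3LYP-D3(BJ)/def2-SVP in the gas phase, in free energy (low modes after Grimme, 1 atm), above the separated molecules. The last entry on this list is a 23.6 kcal/mol barrier at ωB97M-V/def2-TZVP//B3LYP-D3(BJ)/def2-SVP in the gas phase, in free energy (low modes after Grimme, 1 M), above the separated molecules.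

Past the saddle point lies the ring. The path ends with a -48.8 kcal/mol reaction energy at ωB97M-V/def2-TZVP//B3LYP-D3(BJ)/def2-SVP in the gas phase, in electronic energy, between the minima at the two ends of the path. The geometry level gives a -48.6 kcal/mol reaction energy at B3LYP-D3(BJ)/def2-SVP in the gas phase, in electronic energy, between the minima at the two ends of the path. The relaxed molecules show a -60.1 kcal/mol reaction energy at ωB97M-V/def2-TZVP//B3LYP-D3(BJ)/def2-SVP in the gas phase, in electronic energy, between the separate, relaxed molecules of the two sides. The blind forecast of -55.0 kcal/mol for the reaction energy in electronic energy between the separate, relaxed molecules of the two sides at ωB97M-V/def2-TZVP//B3LYP-D3(BJ)/def2-SVP in the gas phase turned out 5.1 kcal/mol too high.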